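On seeing this drawing the forecaster thought of a shuttle: `O(C)[C@:4]([O-:8])(C1N[C@H](C(O)=O)C/C(C=1)=C/C=N\CCC)[NH2+:7]CCC.c1c[c:3](=[O:6])[nH:9]cc1>>C(/N=C\C=C1\C[C@@H](C(=O)O)NC([C@:4]([OH:8])([NH:7]CCC)OC)=C1)CC.[n:9]1cccc[c:3]1[OH:6]`. Read the left side atom by atom. In the substrate, C4 carries four groups: a methoxy group, O8, N7 and a carbon of the ring. O8 bears a formal negative charge. N7 bears a formal positive charge, and it holds H7, a second hydrogen and a propyl group. The imine side chain and the carboxylic acid group stay as drawn on both sides. The pyridone is a six-membered ring. In it, N9 holds H9, and C3 is doubly bonded to O6.

Two bonds form, O8-H9 and H7-O6. Two bonds break, N7-H7 and N9-H9. On the right, O8 carries the former H9 and O6 carries the former H7. There, O6-C3 becomes a single bond, and neither formal charge remains on the adduct. In kind, the step is a proton relay by way of 2-pyridone that turns a zwitterionic tetrahedral adduct into the neutral form.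

The forecaster reasoned that the charge-separated adduct would be a very high-energy form in the gas phase. It reasoned that neutralising the charge pair should release a lot of energy, even after paying for what it mistook for the less favoured tautomer of the pyridone; in the gas phase the hydroxy form is in fact slightly the more stable. The forecaster concluded that a step releasing so much energy should be an easy one.

The forecaster then turned to the two protons. The forecaster judged that O8 was by far the strongest base present. It judged that the hydrogen on N9 was fairly acidic. H9 should therefore stand close to O8 in the transition state. The forecaster argued that O6 would be a weak base until the ring had lost H9. N7-H7 should thus be only slightly stretched because of its strong contact with O6.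

Now the calculation. Behind both geometries and energies stands OrbMol v2, a neural network potential. Energies are gas-phase electronic energy, measured from the starting minimum; at the reactant end the molecules lie together as one complex. For the step as a whole, there is a reaction energy of -3.2 kcal/mol between the two end minima, with the products together as one complex. How high is the step itself? The reactants face a barrier that comes to 4.5 kcal/mol. The blind forecast of 3.0 kcal/mol for the barrier came out 1.5 kcal/mol too low. The barrier starts from one arrangement and conformer of the partners, and a lower one is not ruled out.

What does the saddle point look like? Wiberg bond orders were taken from GFN2-xTB. Around H9, the picture shows a bond order of 0.37 for N9-H9 at the saddle point beside a bond order of 0.50 for O8-H9. Around H7, it shows a bond order of 0.66 for N7-H7 beside a bond order of 0.23 for H7-O6. The bonds to the heavy atoms around C4 and C3 come out with a bond order of 1.13 for C4-O8, a bond order of 0.81 for C4-N7 and a bond order of 1.37 for O6-C3.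

Next come the distances, with the reactant as the reference picture. The reactant shows N9-H9 measuring 1.05 Å at the start of the path and an N7-H7 distance of 1.05 Å in the path's first minimum. The saddle point has an N9-H9 separation of 1.33 Å in the transition state and an H7-O6 distance of 1.43 Å in the transition structure. For the new bond to O6, the product shows H7-O6 of length 1.00 Å at the product end of the path.

The proton on its way to O8 is the next item to read. The optimised saddle point has an O8-H9 length of 1.16 Å at the saddle point. The guess of 1.20 Å for O8-H9 proved 0.04 Å too long. The product shows O8-H9 of length 0.99 Å at the path's end.

The last distance belongs to the proton on N7. The saddle point has N7-H7 of length 1.12 Å at the saddle point. The guess of 1.12 Å for N7-H7 turned out right to the printed digit. The potential stands in for ωB97M-V in def2-TZVPD. The energy of the saddle point was lowered by three tenths of a kcal/mol, a shift fitted to DFT on like steps. Zero-point energy is not part of the electronic energies, and a hydrogen moves in this step.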